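Let us put the step on the board: `O1[CH2:1][C@@H]2[CH2:6][C@H:2]12>>[O+]1=[CH:2]C([CH3:6])[CH-:1]1`.

On seeing these structures the forecaster pictured one motion that would carry H1 from C1 across to C6 while the ring bond C6-C2 would open. Before we follow that thought, we should read the drawing with care. On the left the oxygen is bonded to C1 and C2. These two carbons share a third carbon, and that closes a four-membered ring. C2 and the third carbon are both bonded to C6, which closes a three-membered ring. On the right the four-membered ring remains, with C2 doubly bonded to a positive oxygen, a negative charge on C1, and C6 now a methyl group on the third carbon. So C6-H1 forms, while C1-H1 and C6-C2 break.

The forecaster reasoned that the electrons left at C1 would stay on that carbon as a carbanion. It reasoned that the oxygen would lend a lone pair to C2 and take on the positive charge. The forecaster judged that this separation of charge should be enormously costly. The forecaster concluded that the step should be strongly uphill. It argued that a strongly uphill step should have a transition state resembling the product. The transition state was therefore expected to lie late, with C1-H1 well stretched and C6-H1 already fairly short. The barrier should be large too, the forecaster reasoned, and it should carry both the cost of a hydrogen shift through a constrained bicyclic frame and the high energy of the product.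

Now we turn to the calculation and begin at the left of the board, where it has C1-H1 at 1.10 Å at the reactant end of the path and C6-C2 at 1.49 Å. We walk on to the saddle point, which carries a single imaginary frequency of 1709i cm-1. There the optimised structure has C6-H1 at 1.44 Å at the transition state. The forecast of 1.30 Å for C6-H1 was 0.14 Å too short. On the other side of the hydrogen we find C1-H1 at 1.43 Å. The forecast of 1.45 Å for C1-H1 was 0.02 Å too long, which counts as a hit. The ring bond stands at C6-C2 at 2.22 Å.

Lengths alone leave open how far each bond has come, so we bring in a second measure: the bond orders are of Wiberg's kind, in the IAO basis and the charges are IAO charges, at B3LYP-D3(BJ)/def2-SVP. The saddle point has a C6-H1 bond order of 0.47 at the transition state and a C1-H1 bond order of 0.47, along with a C6-C2 bond order of 0.33. Put as progress, C6-H1 has made 49% of its change in bond order, and C1-H1 has made 51% of its change in bond order. For the ring bond, C6-C2 has made 68% of its change in bond order. Over all three, the three forming and breaking bonds have made 56% of their change in bond order on average. On the look of the saddle point, the blind forecast that the transition state would be late does not hold: the transition state is central.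

We can also watch the hydrogen in motion. Along the path C1-H1 and C6-H1 change together, and the path has a single stage. In the mode that crosses the saddle, of the stretching of the three forming and breaking bonds in the imaginary mode, C6-H1 makes up 50%, and of the stretching of the three forming and breaking bonds in the imaginary mode, C6-C2 makes up 0%. We note as well a synchronicity of 0.89 at the transition state.

Now the energies, where barriers are counted from the minimum at the reactant end of the path; unless something else is named they are given in electronic energy, in the gas phase, at ωB97M-V/def2-TZVP//B3LYP-D3(BJ)/def2-SVP. Across the step the calculation arrives at a reaction energy of 46.2 kcal/mol in electronic energy between the minima at the two ends of the path at ωB97M-V/def2-TZVP//B3LYP-D3(BJ)/def2-SVP in the gas phase. At the saddle point the path has a barrier in electronic energy above the minimum at the reactant end of the path at ωB97M-V/def2-TZVP//B3LYP-D3(BJ)/def2-SVP in the gas phase that comes to 88.3 kcal/mol. The blind forecast of 75.0 kcal/mol for the barrier in electronic energy above the minimum at the reactant end of the path at ωB97M-V/def2-TZVP//B3LYP-D3(BJ)/def2-SVP in the gas phase was 13.3 kcal/mol too low.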